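`[CH:3]#[N+:7][NH-:2].O=[N+]([O-])c1ccc(C[C:8]#[CH:9])cc1`

On the alkyne, C9 carries only a hydrogen, while C8 carries the methylene that leads to a benzene ring with a nitro group para to it. The other partner is a three-atom chain: C3 with its hydrogen, N7 in the middle, N2 with its hydrogen. The step as drawn is `[CH:3]#[N+:7][NH-:2].O=[N+]([O-])c1ccc(C[C:8]#[CH:9])cc1>>O=[N+]([O-])c1ccc(C[c:8]2[cH:3][n:7][nH:2][cH:9]2)cc1`. As drawn, from left to right, this step is a 1,3-dipolar cycloaddition of a nitrile imine to an alkyne. Two bonds form, C3-C8 and N2-C9, and the ring that closes holds C3, N7, N2, C9 and C8.

The forecaster pictured a high-energy dipole meeting an essentially unactivated alkyne. It reasoned that barriers for such additions should be low. The forecaster reasoned that the methylene insulated the triple bond from the nitro group. That group was expected to add only a weak inductive pull. The forecaster judged that C3 on the substituted carbon C8 was the less favoured orientation. That should put this barrier above that of the other orientation. For the overall energy, the forecaster expected a strongly exothermic step. It argued that a triple bond and a high-energy dipole would give way to two new sigma bonds and an aromatic ring. The substituent was thought to change this only marginally.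

What a chemist wants first is the height of the climb. To put figures on it, unless something else is named, barriers are counted from the separated molecules and given in electronic energy, in the gas phase, at ωB97M-V/def2-TZVP//B3LYP-D3(BJ)/def2-SVP. The calculation gives a barrier that comes to 9.2 kcal/mol in electronic energy above the separated molecules at ωB97M-V/def2-TZVP//B3LYP-D3(BJ)/def2-SVP in the gas phase. As to that climb, the blind forecast of 12.0 kcal/mol for the barrier in electronic energy above the separated molecules at ωB97M-V/def2-TZVP//B3LYP-D3(BJ)/def2-SVP in the gas phase lies 2.8 kcal/mol over the calculated value.

Now the kinds of energy, starting from that bare electronic figure and adding terms one at a time. Zero-point energy comes in with a barrier that comes to 10.4 kcal/mol in electronic energy with zero-point energy above the separated molecules at ωB97M-V/def2-TZVP//B3LYP-D3(BJ)/def2-SVP in the gas phase. Enthalpy brings a barrier that comes to 9.8 kcal/mol in enthalpy above the separated molecules at ωB97M-V/def2-TZVP//B3LYP-D3(BJ)/def2-SVP in the gas phase. Free energy brings a barrier that comes to 21.7 kcal/mol in free energy (harmonic, 1 atm) above the separated molecules at ωB97M-V/def2-TZVP//B3LYP-D3(BJ)/def2-SVP in the gas phase. Handling the low modes differently yields a barrier that comes to 22.4 kcal/mol in free energy (low modes after Grimme, 1 atm) above the separated molecules at ωB97M-V/def2-TZVP//B3LYP-D3(BJ)/def2-SVP in the gas phase. The standard state of a free energy for dissolved molecules is the reference concentration at which every species is counted, usually unit molarity. Switching to it leaves a barrier that comes to 19.8 kcal/mol in free energy (harmonic, 1 M) above the separated molecules at ωB97M-V/def2-TZVP//B3LYP-D3(BJ)/def2-SVP in the gas phase. With the low modes handled the other way, the figure is a barrier that comes to 20.5 kcal/mol in free energy (low modes after Grimme, 1 M) above the separated molecules at ωB97M-V/def2-TZVP//B3LYP-D3(BJ)/def2-SVP in the gas phase.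

Where does the count start? Moving the start of the count, the calculation arrives at a barrier that comes to 14.0 kcal/mol in electronic energy above the complex of the two partners at ωB97M-V/def2-TZVP//B3LYP-D3(BJ)/def2-SVP in the gas phase. Its free-energy counterpart is a barrier that comes to 17.1 kcal/mol in free energy (harmonic, 1 atm) above the complex of the two partners at ωB97M-V/def2-TZVP//B3LYP-D3(BJ)/def2-SVP in the gas phase. Counted from the complex of the two partners the barrier in electronic energy at B3LYP-D3(BJ)/def2-SVP in the gas phase is 6.4 kcal/mol higher than counted from the separated molecules. The depth of the complex is no sharp number here: in a double-zeta basis close partners borrow each other's basis functions, and that lowers both the complex and the transition state by a few kcal/mol against the separated molecules.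

Last, where the step leads. The step has a -110.4 kcal/mol reaction energy in electronic energy between the separate, relaxed molecules of the two sides at ωB97M-V/def2-TZVP//B3LYP-D3(BJ)/def2-SVP in the gas phase. Its path has a -105.6 kcal/mol reaction energy in electronic energy between the minima at the two ends of the path at ωB97M-V/def2-TZVP//B3LYP-D3(BJ)/def2-SVP in the gas phase. That same path also has a -103.1 kcal/mol reaction energy in electronic energy between the minima at the two ends of the path at B3LYP-D3(BJ)/def2-SVP in the gas phase. The blind forecast of -82.0 kcal/mol for the reaction energy in electronic energy between the separate, relaxed molecules of the two sides at ωB97M-V/def2-TZVP//B3LYP-D3(BJ)/def2-SVP in the gas phase lies 28.4 kcal/mol over the calculated value.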